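The bonds to deal with in `N[C:2](=[O:6])/[C:3](N)=[C:7](\N)O>>N[C:2]1=[C:3](N)[C@:7](N)(O)[O:6]1` are C7-O6, C7-C3, C2-C3 and C2-O6. A class here gathers steps in which the same bonds change; in this step a carbon-oxygen bond forms, a carbon-carbon single bond becomes a double bond, a carbon-carbon double bond becomes a single bond and a carbon-oxygen double bond becomes a single bond; its fellow members are steps that start from one molecule, from a public data set, recomputed here. Of a structure only the changing bonds, and which of them have an atom in common, decide on membership; 9 non-hydrogen atoms is the largest member's size.

The reactant is one molecule, an open chain of three carbons in the order C2, C3, C7, and neither species carries a formal charge. C2 is the carbonyl carbon of a primary amide: it bears an amino group, is double-bonded to O6 and is singly bonded to C3. C3 bears an amino group too and is double-bonded to C7. C7, the other alkene carbon, carries an amino group and a hydroxyl group. O6 and C7 are joined through C2 and C3, so a bond between them closes a ring. C7-O6 forms as the new bond. C7-C3 drops to a single bond, C2-C3 rises to a double bond and C2-O6 drops to a single bond. At the saddle point the reacting atoms form a ring of four atoms. The product holds a new four-membered ring of one oxygen and three carbons. In it C2 bears an amino group and O6, C3 bears an amino group, and C7 is a stereocentre with an amino group, a hydroxyl group and O6 on it.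

Both barriers are electronic energies in the gas phase, counted from the minimum at the reactant end of the path, on geometries from B3LYP-D3(BJ)/def2-SVP. 50.4 kcal/mol at M06-2X/def2-TZVP, 48.1 kcal/mol at ωB97M-V/def2-TZVP: this step's barrier moves by -2.3 kcal/mol between the two. In its class, 123 steps computed alike, the same change comes to -2.5 kcal/mol in the median and to between -3.0 kcal/mol and -2.0 kcal/mol in eight of ten: this step lies inside that span. The rule to carry over to a next step of this class computed alike: barrier at M06-2X/def2-TZVP plus the class's median gives the barrier at ωB97M-V/def2-TZVP, within 0.5 kcal/mol for eight of ten or more of the steps counted. This step's own barriers, 50.4 kcal/mol at M06-2X/def2-TZVP and 48.1 kcal/mol at ωB97M-V/def2-TZVP, differ by 2.3 kcal/mol; the class's median added gives a sum of 47.9 kcal/mol, 0.2 kcal/mol away: within the allowance. This step belongs to the 123 steps counted.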